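Look at the groups around the reacting atoms in this drawing: `c1ccc([N+:4](=[CH2:7])[O-:8])cc1.CO[C:5]#[CH:6]>>CO[C:5]1=[CH:6][O:8][N:4](c2ccccc2)[CH2:7]1`. As drawn, from left to right, this step is a 1,3-dipolar cycloaddition of a nitrone to an alkyne. What sits on N4 in the left-hand molecule? A phenyl ring, and beside it two further neighbours: O8, which is bonded to N4 alone, and C7, a methylene end joined to N4 by a double bond. N4 carries a formal positive charge and O8 a formal negative one. And the second molecule? It is an alkyne: C5 and C6 share a triple bond, C5 bears a methoxy group through that group's oxygen, and C6 bears one hydrogen. Now turn to the right-hand side, where you find one molecule with a ring of five atoms, running C5, C6, O8, N4, C7 and back to C5. N4 and O8 carry no formal charge on this side. Which bonds are new? C7-C5 forms, joining the methylene end to the carbon with the methoxy group, and O8-C6 forms, joining the oxygen to the carbon with the hydrogen. And which are gone? C7-N4 drops to a single bond, and the triple bond C5-C6 drops to a double bond in the ring. By reaction energy is meant the difference between the separate, relaxed molecules of the two sides; the energies are electronic, in the gas phase; one set of geometries, optimised at B3LYP-D3(BJ)/def2-SVP, serves both levels. At B3LYP-D3(BJ)/def2-SVP this step's reaction energy is -58.4 kcal/mol; at B3LYP-D3(BJ)/def2-TZVP it is -50.3 kcal/mol: a shift of +8.1 kcal/mol. In this class, with 416 steps counted, the shift has its median at +7.6 kcal/mol; +6.4 kcal/mol to +8.9 kcal/mol holds eight of ten; among those counted, this step lies inside that span. As to a further step of the class, its reaction energy at B3LYP-D3(BJ)/def2-SVP plus 7.6 kcal/mol stands for the one at B3LYP-D3(BJ)/def2-TZVP, give or take 1.3 kcal/mol, as far as that span reaches from the median; what the margin covers is the shift's spread among the counted steps, not the error of either level. Applied to this step, the rule turns -58.4 kcal/mol into -50.8 kcal/mol (plus 7.6 kcal/mol); the value computed at B3LYP-D3(BJ)/def2-TZVP is -50.3 kcal/mol; the two values lie 0.5 kcal/mol apart, inside the margin.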